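Read as drawn, the reaction `FC(F)(F)[C:6]1=[CH:8][C@H:1](F)[O:7]1>>FC(F)(F)[C:6](/[CH:8]=[CH:1]\F)=[O:7]` places a fluorine atom and a hydrogen atom on C1 and a trifluoromethyl group on C6, while C8 carries one hydrogen atom and O7 is bonded to ring atoms alone. As drawn, from left to right, this step is a four-electron ring opening of a 2H-oxete. The reactant `F[C@H:1]1[CH:8]=[C:6](C(F)(F)F)[O:7]1` is a four-membered ring of three carbon atoms and one oxygen atom. Going round it, C6 is bonded to C8 by a double bond, C8 to C1 by a single bond, C1 to O7 by a single bond, and O7 back to C6 by a single bond. C1 is the saturated carbon of the ring and the stereocentre of the molecule, and the fluorine atom stands directly on it. C6 is an alkene carbon that bears the trifluoromethyl group, and it is bonded to the ring oxygen O7 on one side and to C8 on the other. C8 stands between the two substituted ring carbons, and O7 links the same two carbons by the other route. O7-C1 breaks, and the ring opens. O7-C6 rises to a double bond and becomes a carbonyl group. C6-C8 drops to a single bond. C8-C1 rises to a double bond. The product `[O:7]=[C:6](/[CH:8]=[CH:1]\F)C(F)(F)F` is an open-chain ketone: C6 is the carbonyl carbon, bonded to O7, to the trifluoromethyl group and to C8. C1 ends as an alkene carbon that still carries its fluorine atom and its hydrogen atom, and the stereocentre of the reactant is gone from the product. O7, bonded to two carbon atoms in the reactant, is bonded to C6 alone in the product. The trifluoromethyl group stays on C6 throughout, and the fluorine atom stays on C1. Reactant and product are isomers: every atom of the one stands in the other. Counted from the minimum at the reactant end of the path, the energies are electronic, at B3LYP-D3(BJ)/def2-SVP in the gas phase; how far a bond has come is measured by the share made of its change in Wiberg bond order from end to end of the path. The step has a barrier of 28.7 kcal/mol and a reaction energy of -24.9 kcal/mol. The saddle point has O7-C1 at 2.07 Å (bond order 0.43). The breaking bond has come 56% of its way at the saddle point; the 237 steps of its class computed alike show a median of 49%, eight of ten between 45% and 58%: this step lies inside that span. Cut in two at their median reaction energy, -27.4 kcal/mol, these steps part so: the more downhill half has its saddle points at a median of 48%, the other half at 51%: 3 points apart, the more downhill half the less far along, but step by step the tie is weak (a correlation of +0.34 between reaction energy and progress; under +0.50): in this class the two halves do not part clearly; this step is of the less downhill half. Three classes, computed alike and ordered by their median reaction energies, each with that median and, behind it, the median of how far the bonds have come at its saddle points: 42 steps of the kind a 1,3-dipolar cycloaddition of a nitrile imine to an imine: -52.4 kcal/mol, 21%; this step's own class, 237 steps: -27.4 kcal/mol, 49%; 389 steps of the kind a cheletropic loss of carbon monoxide from a cyclic ketone to a diene: +28.9 kcal/mol, 58%. On a next step of this step's class allow for 9 points to either side of the class's median: eight of ten or more of its steps lie within that.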